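In `[H]/N=[C:3](\N=C)[O:1]C` the carbon C3 carries three groups: an imine nitrogen with one hydrogen, a nitrogen that is itself doubly bonded to a methylene end, and the methoxy oxygen O1. The partner `[C-:5]#[O+:9]` is drawn with a formal negative charge on C5 and a formal positive charge on O9, the two joined by a triple bond. In the product `[H]/N=[C:3](\N=C)[C:5](=[O:9])[O:1]C` the carbon C5 stands between C3 and O1, and it is drawn with a double bond to O9, so that a methyl ester group now sits on C3 where the methoxy group sat. Read from the drawings, C5-C3 forms, C5-O1 forms and C3-O1 breaks. The three atoms C3, C5 and O1 make up a three-membered ring of reacting atoms at the saddle point, while O9 lies outside that ring, attached to C5 alone. Both nitrogen groups on C3 and the methyl group on O1 are drawn the same on both sides of the arrow.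

The saddle point and the minima on both sides were optimised at B3LYP-D3(BJ)/def2-SVP in the gas phase; every other level enters as a single point on those structures. What remains open is a matter of energy. How high is the barrier of this insertion at the level of the optimisation? What does each of the other levels give for the same saddle point? By how much does each differ from the level of the optimisation, and what is the share of the dispersion term?

A convention comes before the energies: unless something else is named, an energy here is an electronic energy at B3LYP-D3(BJ)/def2-SVP in the gas phase, and a barrier is counted from the separated molecules. For the insertion of C5 between C3 and O1 the calculation finds that, keeping the structures of the saddle point and of the minima on both sides as B3LYP-D3(BJ)/def2-SVP gave them, the barrier in electronic energy above the separated molecules in the gas phase is 59.2 kcal/mol at B3LYP-D3(BJ)/def2-SVP, 62.5 kcal/mol at B3LYP/def2-SVP, 69.2 kcal/mol at M06-2X/def2-TZVP and 67.2 kcal/mol at ωB97M-V/def2-TZVP.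

The dispersion term is treated on its own: at B3LYP-D3(BJ)/def2-SVP, in electronic energy, the D3(BJ) dispersion term lowers the barrier, counted from the separated molecules, by 3.3 kcal/mol. The two remaining levels are then set against the level of the optimisation. For one of them, in electronic energy in the gas phase, the change from B3LYP-D3(BJ)/def2-SVP to M06-2X/def2-TZVP//B3LYP-D3(BJ)/def2-SVP raises the barrier, counted from the separated molecules, by 10.0 kcal/mol. For the other, in electronic energy in the gas phase, the change from B3LYP-D3(BJ)/def2-SVP to ωB97M-V/def2-TZVP//B3LYP-D3(BJ)/def2-SVP raises the barrier, counted from the separated molecules, by 8.0 kcal/mol.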